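Let us begin with what the forecaster could see and what it could not. It had the two structures, the list of bonds that change, the level and the medium in front of it, and the numbers of the calculation stayed hidden from it. Here is the step as we write it on the board for everyone in the room: `O=[C:8]1[CH:9]=[CH:2][C@@:1]1(F)c1ccco1>>O=[C:8]=[CH:9]/[CH:2]=[C:1](/F)c1ccco1`. The step drawn here, read from left to right, is an electrocyclic ring opening of a cyclobutenone to a vinylketene.

Let us read the left side slowly. The ring has four atoms: C8, C9, C2 and C1. C8 carries the carbonyl oxygen, C1 carries the fluorine and the furan ring, and C9 and C2 share the ring double bond. On the right side the ring is gone. C8-C1 breaks, C8-C9 rises to a double bond, C2-C1 rises to a double bond, and C9-C2 drops to a single bond. C8 is then the central carbon of a ketene, and the fluorine stands trans to C9 across the new double bond.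

From here on we follow the forecaster for a while. The forecaster reasoned that the fluorine on C1 would rotate outward as the ring opened, and that this direction should lower the barrier. The furan ring would then have to turn inward, and the forecaster judged that turn affordable for a flat, compact ring. It thought that C8 would take on ketene character readily. The forecaster concluded that the opening should be eased on both counts, and it guessed a value for the barrier. It expected C8-C1 to be stretched past a normal single bond at the saddle point, with the ring still unfolding. The forecaster reasoned that the reaction would be roughly thermoneutral to mildly exothermic, and that the transition state should therefore be central.

Now we open the calculation, and we take the geometry as our starting point. The optimised structure at the top of the path is a saddle point with a single imaginary frequency of 567i cm-1. Along the bond that opens, the path goes from a C8-C1 distance of 1.59 Å at the reactant end of the path to a C8-C1 distance of 2.13 Å at the transition state. The forecast of 2.15 Å for C8-C1 came out 0.02 Å too long, which counts as a hit.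

Next comes the height of the climb, and we agree on our terms for it: what follows is electronic energy at ωB97M-V/def2-TZVP on geometries from B3LYP-D3(BJ)/def2-SVP in the gas phase wherever nothing else is named, with each barrier counted from the minimum at the reactant end of the path. Running along the methods on our board, the barrier in electronic energy above the minimum at the reactant end of the path in the gas phase, always with the saddle point and the minima on both sides as optimised at B3LYP-D3(BJ)/def2-SVP, comes to 21.3 kcal/mol at B3LYP-D3(BJ)/def2-SVP, 23.1 kcal/mol at PBE0-D3(BJ)/def2-TZVP, 27.0 kcal/mol at ωB97X-D/def2-SVP, 26.0 kcal/mol at ωB97X-D/def2-TZVP and 26.1 kcal/mol at ωB97M-V/def2-TZVP. The blind forecast of 24.0 kcal/mol for the barrier in electronic energy above the minimum at the reactant end of the path at ωB97M-V/def2-TZVP//B3LYP-D3(BJ)/def2-SVP in the gas phase came out 2.1 kcal/mol too low.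

Comparing the two ends of the path, we write down a reaction energy of -5.6 kcal/mol in electronic energy between the minima at the two ends of the path at ωB97M-V/def2-TZVP//B3LYP-D3(BJ)/def2-SVP in the gas phase. Then we surround the molecule with a continuum and look at the climb again: going from the gas phase to the SMD (solvation model based on density) continuum model of toluene at B3LYP-D3(BJ)/def2-SVP, in electronic energy, raises the barrier, counted from the minimum at the reactant end of the path, by 1.1 kcal/mol. Beside it we write the second solvent: going from the gas phase to the SMD (solvation model based on density) continuum model of acetonitrile at B3LYP-D3(BJ)/def2-SVP, in electronic energy, raises the barrier, counted from the minimum at the reactant end of the path, by 1.5 kcal/mol. The conductor-like description gets its turn as well: going from the gas phase to a conductor-like polarizable continuum model of toluene at B3LYP-D3(BJ)/def2-SVP, in electronic energy, moves the barrier, counted from the minimum at the reactant end of the path, by 0.7 kcal/mol, which counts as about the same. And for the last entry in this column, going from the gas phase to a conductor-like polarizable continuum model of acetonitrile at B3LYP-D3(BJ)/def2-SVP, in electronic energy, raises the barrier, counted from the minimum at the reactant end of the path, by 1.3 kcal/mol.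

That leaves the look of the saddle point, and we settle our measures for it: the charges are IAO charges and the bond orders are of Wiberg's kind, in the IAO basis, at B3LYP-D3(BJ)/def2-SVP. For the carbonyl carbon the board has a charge of 0.36 e on C8 at the reactant end of the path and then a charge of 0.38 e on C8 at the transition state. At the other end of the opening bond we have a charge of 0.25 e on C1 at the reactant end of the path and then a charge of 0.20 e on C1 at the transition state. Turning to the bonds themselves, we read a C8-C1 bond order of 0.37, and C8-C1 has made 60% of its change in bond order. Around the rest of the chain stand a C8-C9 bond order of 1.30, a C2-C1 bond order of 1.25 and a C9-C2 bond order of 1.48. We step back now and take the path as a whole. Along the path the bonds change in one stage. The blind forecast that the transition state would be central does not hold: the transition state is late.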